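The bonds to be made and broken in `C[B@@H-:3](c1ccoc1)[N+:1](C)=[CH2:4]>>C[B:3](c1ccoc1)[N:1](C)[CH3:4]` are H3-C4, which forms, and B3-H3, which breaks. The step drawn here, read from left to right, is a hydride shift from boron to carbon in the Lewis adduct of a borane and an imine. The step starts from the Lewis adduct of the borane and the imine, and the B-N bond stays; the saddle point and the path are computed here for that adduct alone, in the gas phase. In the reactant, B3 is a four-coordinate boron with a formal negative charge. It carries H3, a methyl group, a furan ring and N1. The furan ring has five members, one of them oxygen, and is attached to B3 through a ring carbon that has no bond to that oxygen. N1 bears the formal positive charge and carries a methyl group, B3 and C4, the last drawn with a double bond to N1. C4 is a methylene end, with two hydrogens and N1 as its substituents. H3 is the only hydrogen on B3. B3 and C4 are both bonded to N1, so H3 changes partner between two neighbours of N1. C4-N1 drops to a single bond. In the product, C4 is a methyl group that includes H3, N1 is a neutral three-coordinate nitrogen bearing two methyl groups and B3, and B3 is a neutral three-coordinate boron that bears no hydrogen. In the steps of this class one molecule passes through the saddle point; either barrier is a height above the reactant at its lowest located minimum; energies, harmonic frequencies and geometries are from B3LYP-D3(BJ)/def2-SVP, gas phase. To the electronic barrier is added the change in zero-point energy, the energy that a molecule's vibrations keep even at absolute zero. This step shows 30.3 kcal/mol as electronic barrier and 28.7 kcal/mol with zero-point energy, hence a correction of -1.6 kcal/mol. Among 108 steps of this class the correction runs from -1.7 kcal/mol to -0.9 kcal/mol in four cases of five, with -1.4 kcal/mol as its median; the step told here lies inside that range. The electronic barrier of a further step, lowered by 1.4 kcal/mol, estimates the barrier with zero-point energy; the margin, 0.5 kcal/mol, was enough for at least four in five counted steps. 30.3 kcal/mol less 1.4 kcal/mol leaves 28.9 kcal/mol; computed: 28.7 kcal/mol; the gap, 0.2 kcal/mol, lies inside the margin.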